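How high is the barrier for `CCC(=O)C[N:5](C)C.N#C[CH2:7][Br:9]>>CCC(=O)C[N+:5](C)(C)[CH2:7]C#N.[Br-:9]`, and what does its transition state look like?

The forecaster thought of N5 at once as a reasonably good tertiary nucleophile that would attack the methylene carbon C7. Let us read the drawing the same way, with nothing but the structures in front of us. N5 carries two methyl groups and a methylene that leads on to a ketone. C7 stands between a cyano group and the bromine Br9. Two bonds change: N5-C7 forms and C7-Br9 breaks. On the right you find a cation with four carbons on N5, and a free bromide beside it. The step drawn here, read from left to right, is a Menshutkin reaction (an amine with an alkyl halide). Partner A is `CCC(=O)C[N:5](C)C`, which bears N5, and partner B is `N#C[CH2:7][Br:9]`, which bears C7 and Br9.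

Now follow the forecaster to a barrier, one argument at a time. The forecaster reasoned that the ketone carbonyl would dull N5 slightly through the one carbon between them. The cyano group on C7 was thought to help the trigonal transition state through its pi system. Bromide was expected to leave readily into the polar continuum, and that medium should ease the charge separation as well. The forecaster concluded that these influences would leave a barrier somewhat under that of a simple alkyl bromide.

What of the shape? The forecaster pictured the carbon-bromine bond stretched clearly beyond its equilibrium length, and it thought the forming nitrogen-carbon bond would still be long. The forecaster expected a shift of the transition state toward the product, and it expected the cyano group to keep that shift from going very far. The forecaster concluded that the transition state would be central, and it guessed a length for each of the two bonds.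

Those are the expectations. Now we open the calculation. Does the path stop anywhere on the way? The path runs in one stage, and its saddle point has a single imaginary frequency of 435i cm-1. For every height from here on, energies are given in electronic energy at ωB97M-V/def2-TZVP//B3LYP-D3(BJ)/ma-def2-SVP (with p functions on hydrogen) in a conductor-like polarizable continuum model of acetonitrile, unless something else is named, and a barrier is counted from the separated molecules; the geometries were optimised in that medium too. A first figure for the climb is a barrier in electronic energy above the separated molecules at B3LYP-D3(BJ)/ma-def2-SVP (with p functions on hydrogen) in a conductor-like polarizable continuum model of acetonitrile that comes to 2.9 kcal/mol. The figure to carry forward is a barrier in electronic energy above the separated molecules at ωB97M-V/def2-TZVP//B3LYP-D3(BJ)/ma-def2-SVP (with p functions on hydrogen) in a conductor-like polarizable continuum model of acetonitrile that comes to 10.9 kcal/mol. The blind forecast of 20.0 kcal/mol for the barrier in electronic energy above the separated molecules at ωB97M-V/def2-TZVP//B3LYP-D3(BJ)/ma-def2-SVP (with p functions on hydrogen) in a conductor-like polarizable continuum model of acetonitrile lies 9.1 kcal/mol over the calculated value.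

Where does the step end? The far side of the saddle point comes with a reaction energy in electronic energy between the separate, relaxed molecules of the two sides at ωB97M-V/def2-TZVP//B3LYP-D3(BJ)/ma-def2-SVP (with p functions on hydrogen) in a conductor-like polarizable continuum model of acetonitrile that comes to -17.3 kcal/mol.

What goes on in the two partners at the saddle point? Begin with the shape each must take on: the electronic distortion energy of partner A at B3LYP-D3(BJ)/ma-def2-SVP (with p functions on hydrogen) in a conductor-like polarizable continuum model of acetonitrile, 0.9 kcal/mol, is smaller than that of partner B, 20.7 kcal/mol. Next comes an electronic interaction energy of -18.6 kcal/mol between the two distorted partners at the transition state at B3LYP-D3(BJ)/ma-def2-SVP (with p functions on hydrogen) in a conductor-like polarizable continuum model of acetonitrile.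

Which way do the electrons run between them? Start from the frontier orbitals: the gap from the HOMO of partner B to the LUMO of partner A at B3LYP-D3(BJ)/ma-def2-SVP (with p functions on hydrogen), 7.4 eV, is larger than the gap from the HOMO of partner A to the LUMO of partner B at B3LYP-D3(BJ)/ma-def2-SVP (with p functions on hydrogen), 4.3 eV. The charges need one convention. The charges are IAO charges and the bond orders are of Wiberg's kind, in the IAO basis, at B3LYP-D3(BJ)/ma-def2-SVP (with p functions on hydrogen). With that in hand, partner A has given up 0.36 e of charge at the transition state, and partner B has taken up 0.36 e of charge at the transition state.

Now the bonds themselves, beginning with the one that has to go. The path opens with C7-Br9 at 1.99 Å at the reactant end of the path. At the saddle point the optimised structure has C7-Br9 at 2.43 Å at the transition state. The forecast of 2.48 Å for C7-Br9 is 0.05 Å longer than the calculated value and counts as a hit.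

Turn to the incoming nitrogen. There the saddle point has N5-C7 at 2.22 Å. The forecast of 2.10 Å for N5-C7 is 0.12 Å shorter than the calculated value and counts as a hit. The path closes with N5-C7 at 1.51 Å at the product end of the path. The three reacting atoms N5, C7 and Br9 form an angle N5-C7-Br9 of 172° at the transition state. Watch the atoms as they cross the saddle point: N5-C7 makes up 56% of the stretching of the two forming and breaking bonds in the imaginary mode, and C7-Br9 makes up 44% of the stretching of the two forming and breaking bonds in the imaginary mode.

Last comes the question of how far each bond has travelled in the count of electrons. The same structure carries an N5-C7 bond order of 0.31 at the transition state and a C7-Br9 bond order of 0.50. N5-C7 has covered 32% of the way to its product bond order, and C7-Br9 has covered 48% of the way to its product bond order. On average the two forming and breaking bonds stand at 40% of their change in bond order, with a synchronicity of 0.80 at the transition state. As for the look of the transition state you asked about, the blind forecast that the transition state would be central holds: this is a central transition state.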